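The reactant side shows an open chain in which a methylene group joins two amide carbonyls: a primary amide at one end and, at the other, an amide whose nitrogen bears a methyl and a hydroxyl group. The product side shows a four-membered lactone ring.

`C[N:5](O)[C:8](=O)C[C:7](N)=[O:4]>>C[N:5](O)[C@:7]1(N)C[C:8](=O)[O:4]1`

N5-C7 forms, C8-O4 forms and N5-C8 breaks, with the reacting atoms in a ring of four atoms at the transition state.

Reactant end of the path, transition state, product end: in that order, the Wiberg orders (IAO basis, at B3LYP-D3(BJ)/def2-SVP) of the bonds that change: N5-C7 0.01, 0.71, 0.94; C8-O4 0.02, 0.36, 1.02; N5-C8 1.14, 0.43, 0.01; C7-O4 1.73, 1.12, 0.89.

N5-C7 joins the nitrogen of the methyl hydroxyl amide to the carbon of the primary amide, whereas C8-O4 joins the primary amide's oxygen to the other carbonyl carbon; at the transition state N5-C7, which forms, has gone through 75% of its change in bond order, the most among the bonds that form or break, and C8-O4, which forms, through 34%, the least.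

The synchronicity at the transition state is 0.80: it is counted only over the bonds that form or break (N5-C7, C8-O4 and N5-C8), not over those that only change their order, and 1 would mean that all of them have gone through the same share of their change in bond order.

Atom by atom, the IAO charge, at B3LYP-D3(BJ)/def2-SVP, in e at the reactant end of the path, the transition state, the product end: C7 0.44, 0.44, 0.41; O4 -0.47, -0.60, -0.37; C8 0.42, 0.48, 0.54; N5 -0.04, -0.03, -0.12.

O4 is drawn as the carbonyl oxygen of the primary amide on the reactant side and as the ring oxygen of the lactone, between C7 and C8, on the product side; of the three places it is at the transition state that O4 is most negative: by 0.13 e against the reactant end of the path, by 0.23 e against the product end.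

Summed without regard to sign, the charge on the labelled atoms is larger at the transition state than at either end of the path.

Reactant end of the path, transition state, product end: in that order, the sum of the Wiberg orders of the changing bonds that end at one atom: O4 (C8-O4 and C7-O4): 1.75, 1.48, 1.91, the transition state's the lowest of the three.

Where a labelled atom with two or more changing bonds is more negative at the transition state than at either end of the path, the sum of these bonds' orders is lowest at the transition state, by 0.10 or more against both ends, in 95 of every 100 such atoms in the steps computed for this set as this one was, neither lowest nor highest by that much in 5, and highest in 0; O4 belongs to the 95 with the lowest sum at the transition state.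

For this passage of the nitrogen group from one carbonyl carbon to the other, with closure of the lactone ring in the same step, the calculation gives a barrier in electronic energy above the minimum at the reactant end of the path at ωB97M-V/def2-TZVP//B3LYP-D3(BJ)/def2-SVP in the gas phase that comes to 70.2 kcal/mol.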